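Which bonds have to be broken in `C/[N+:9]([CH2-:7])=[CH:8]/[C:4](C)=O.OC[C:2]#[CH:1]>>C[N:9]1[CH2:7][C:2](CO)=[CH:1][C@H:8]1[C:4](C)=O`? None outright; the two you have to make are C8-C1 and C7-C2. The step drawn here, read from left to right, is a 1,3-dipolar cycloaddition of an azomethine ylide to an alkyne.

What are you looking at on the left? One molecule is the ylide. Its N9 carries a methyl group and the formal positive charge, and a double bond joins it to C8. Its other neighbour, C7, is a methylene end with the formal negative charge. C8 bears one hydrogen and an acetyl group, whose carbonyl carbon is C4. The other molecule is the alkyne, with a hydrogen on C1 and a hydroxymethyl group on C2.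

And on the right? You have one neutral molecule, whose ring has five members: four carbons and one nitrogen. Where do the new bonds sit? C8-C1 joins the acetyl-bearing carbon to the hydrogen-bearing end of the alkyne, and C7-C2 joins the methylene end to the carbon with the hydroxymethyl group. C1-C2, a triple bond in the alkyne, drops to a double bond. N9 has three single bonds in the product and no formal charge. C8 is a stereocentre there, drawn with one configuration.

Electronic energies in the gas phase are used throughout; by reaction energy is meant the difference between the separate, relaxed molecules of the two sides; the geometries come from B3LYP-D3(BJ)/def2-SVP and stay the same at both levels. This step's reaction energy is -70.3 kcal/mol at B3LYP-D3(BJ)/def2-SVP and -72.7 kcal/mol at ωB97M-V/def2-TZVP; the shift is -2.4 kcal/mol. For this class (482 counted steps), the same change of level shifts the reaction energy by -3.8 kcal/mol in the median, by -5.5 kcal/mol to -1.4 kcal/mol in eight of ten; among those counted, this step lies inside that span. On a further step of the class, the reaction energy at ωB97M-V/def2-TZVP is estimated as the one at B3LYP-D3(BJ)/def2-SVP less 3.8 kcal/mol; the margin is 2.4 kcal/mol, that span's farthest reach from its median; the margin tells how well the one level can stand in for the other in this class, not how accurate either is. Applied to this step, the rule turns -70.3 kcal/mol into -74.1 kcal/mol (less 3.8 kcal/mol); the value computed at ωB97M-V/def2-TZVP is -72.7 kcal/mol; the difference, 1.4 kcal/mol, is inside the margin.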